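The reactant `Cc1ccc(/[CH:3]=[CH:4]\[O:6][CH2:5][CH:9]=[CH2:7])cc1` is an allyl ether of an enol. C3, one end of the enol double bond, carries the para-tolyl ring; C4, the other end, is bonded to O6. On the far side of O6 stands the methylene carbon C5, then C9 and the terminal methylene carbon C7. In the product `Cc1ccc([C@H:3]([CH2:7][CH:9]=[CH2:5])[CH:4]=[O:6])cc1` the ring-bearing carbon is saturated and holds an aldehyde group and an allyl group. Reading one drawing against the other, C3-C7 forms and O6-C5 breaks. C4-O6 rises to a double bond, and so does C5-C9. C3-C4 drops to a single bond, as does C9-C7. At the transition state the reacting atoms form a ring of six atoms in a chair shape.

From the structures alone, the forecaster reasoned that the aryl group on C3 would stabilise the character building up on that carbon and would pull the barrier down. It thought that the cis arrangement of the enol ether would work against this and would push the barrier up again. The remote methyl group was expected to count for little, and on balance the forecaster expected a barrier below that of the unsubstituted ether. For the reaction energy, the forecaster argued that a new carbonyl group should make the step release energy. It reasoned that the reactant's conjugation between ring and enol double bond would be lost, so the release should be smaller than for a simple parent ether.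

A convention comes before any value: energies are given in electronic energy at ωB97M-V/def2-TZVP//B3LYP-D3(BJ)/def2-SVP in the gas phase, unless something else is named, and a barrier is counted from the reactant at its lowest located minimum. For this chair saddle point the calculation finds a barrier in electronic energy above the reactant at its lowest located minimum at ωB97M-V/def2-TZVP//B3LYP-D3(BJ)/def2-SVP in the gas phase that comes to 31.0 kcal/mol. The blind forecast of 27.0 kcal/mol for the barrier in electronic energy above the reactant at its lowest located minimum at ωB97M-V/def2-TZVP//B3LYP-D3(BJ)/def2-SVP in the gas phase was 4.0 kcal/mol too low. Now the energy difference of the two sides: the blind forecast of -16.0 kcal/mol for the reaction energy in electronic energy between the separate, relaxed molecules of the two sides at ωB97M-V/def2-TZVP//B3LYP-D3(BJ)/def2-SVP in the gas phase was 0.9 kcal/mol too high, which counts as a hit.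

The same saddle point can be quoted in other kinds of energy. With the vibrational ground level included, going from electronic energy to electronic energy with zero-point energy at B3LYP-D3(BJ)/def2-SVP in the gas phase lowers the barrier, counted from the reactant at its lowest located minimum, by 1.4 kcal/mol. One step further, going from electronic energy to enthalpy at B3LYP-D3(BJ)/def2-SVP in the gas phase lowers the barrier, counted from the reactant at its lowest located minimum, by 1.8 kcal/mol. With the harmonic entropy term added, going from electronic energy to free energy (harmonic, 1 atm) at B3LYP-D3(BJ)/def2-SVP in the gas phase moves the barrier, counted from the reactant at its lowest located minimum, by 0.2 kcal/mol, which counts as about the same. When the low modes are treated after Grimme, going from electronic energy to free energy (low modes after Grimme, 1 atm) at B3LYP-D3(BJ)/def2-SVP in the gas phase moves the barrier, counted from the reactant at its lowest located minimum, by 0.6 kcal/mol, which counts as about the same. The standard state of a free energy fixes the concentration or pressure to which every species is referred, a unit molar concentration being the usual choice for a dissolved species. Referred to that concentration, the optimised structures yield a barrier in free energy (harmonic, 1 M) above the reactant at its lowest located minimum at ωB97M-V/def2-TZVP//B3LYP-D3(BJ)/def2-SVP in the gas phase that comes to 30.9 kcal/mol.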